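`N[C@H:3]([NH:6]O)[CH2:9][OH:1]`

C9-N6, C3-O1, C9-O1 and C3-N6 are the bonds to be made and broken in `N[C@H:3]([NH:6]O)[CH2:9][OH:1]>>N[C@@H:3]([OH:1])[CH2:9][NH:6]O`. The bonds that change in this step: a carbon-nitrogen bond forms, a carbon-oxygen bond forms, a carbon-nitrogen bond breaks and a carbon-oxygen bond breaks; the members of its class, steps that start from one molecule, drawn from two public data sets and recomputed here, share this pattern. The class takes in which changing bonds share an atom and leaves out all else in a structure; in size the members go up to 10 non-hydrogen atoms.

C9-N6 forms and C3-O1 forms; C9-O1 breaks and C3-N6 breaks. The reactant is a neutral open chain of two carbon atoms, C3 and C9, joined by a single bond. C3 is a stereocentre and carries an amino group, one hydrogen and N6, so two nitrogen atoms stand on this carbon as drawn. N6 carries one hydrogen and a hydroxyl group whose oxygen bears no label. C9 is a methylene carbon and carries O1, the oxygen of a hydroxyl group with its own hydrogen. No atom in the reactant bears a formal charge, and the drawing has no ring. C3, N6, C9 and O1 are the reacting atoms, and at the saddle point they form a ring of four atoms. In the product, N6 and O1 have exchanged carbons: C3 now bears one nitrogen and one oxygen, the amino group and the hydroxyl group of O1, and C9 now bears N6 with its hydroxyl group.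

Counted from the minimum at the reactant end of the path: electronic energies, gas phase, geometries from B3LYP-D3(BJ)/def2-SVP throughout. At B3LYP/def2-SVP this step's barrier is 84.1 kcal/mol, at B3LYP-D3(BJ)/def2-SVP 83.8 kcal/mol: a move by -0.3 kcal/mol. Eight of ten of the 107 steps of its class computed alike show a move between -0.8 kcal/mol and +0.3 kcal/mol, with a median of -0.2 kcal/mol: this step lies inside that span. The class's median move is small, -0.2 kcal/mol, so it is the allowance that counts; for a next step computed alike expect the barrier at B3LYP-D3(BJ)/def2-SVP within 0.6 kcal/mol of its barrier at B3LYP/def2-SVP plus the class's median: it held in eight of ten or more of these steps. If nothing is added, this step's barrier at B3LYP/def2-SVP is 0.3 kcal/mol off the one at B3LYP-D3(BJ)/def2-SVP; adding the median gives 83.9 kcal/mol and leaves 0.1 kcal/mol: within the allowance. This step is itself among the 107 steps counted.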